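Take `O[CH3:9].C[C-:4]=[N+:2]=[CH2:5]>>C/[C:4](=[N:2]/[CH3:5])[CH2:9]O` and ask which bonds have to be made and broken: C9-C4 and C5-H9 have to form, and C9-H9 has to break. This step is classed by the bonds that change in it: a carbon-carbon bond forms, a carbon-hydrogen bond forms, a carbon-hydrogen bond breaks and a carbon-nitrogen double bond becomes a single bond; the other members are steps that start from two molecules, taken from a public data set and computed anew, that share this pattern. Of a structure only the changing bonds, and which of them have an atom in common, decide on membership; 10 non-hydrogen atoms is the largest member's size. What are the two molecules? The one on the left is methanol, `O[CH3:9]`: C9 carries the hydroxyl group and three hydrogens, and H9 is one of those three. The other, `C[C-:4]=[N+:2]=[CH2:5]`, is a chain of three atoms, C4, N2 and C5, joined by two double bonds. C4 carries a methyl group and the formal negative charge, N2 carries the formal positive charge, and C5 is a methylene end with two hydrogens. Where does each atom of methanol go? C9 becomes bonded to C4, at one end of the chain, and H9 passes from C9 to C5, at the other end. The C5-N2 bond drops to a single bond. In the product, `C/[C:4](=[N:2]/[CH3:5])[CH2:9]O`, C4 bears a hydroxymethyl group through the new bond to C9, C5 is a methyl group on N2 with H9 as its third hydrogen, and no atom carries a formal charge.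

Measured from the separated molecules, the two barriers share one level, B3LYP-D3(BJ)/def2-SVP in the gas phase, which also gave geometries and harmonic frequencies; in this class two molecules meet at the saddle point. Zero-point energy is what a molecule's vibrations keep at absolute zero; a barrier takes in its change from starting point to saddle point. In electronic energy the barrier is 36.4 kcal/mol, with zero-point energy 35.1 kcal/mol: this step's correction comes to -1.3 kcal/mol. Four in five of 64 counted steps of the class show a correction from -1.6 kcal/mol to -0.2 kcal/mol, median -0.9 kcal/mol; this step's correction lies inside that range. An estimate for a further step of the class: its electronic barrier with 0.9 kcal/mol taken off, give or take 0.7 kcal/mol; at least four counted steps in five bear that out. For this step the median correction gives 35.5 kcal/mol, the computed barrier 35.1 kcal/mol: a gap of 0.4 kcal/mol, inside the margin.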